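`C[C:8](=[CH:6]/O)/[CH:9]=[CH:1]/C`

Four carbon atoms, C6, C8, C9 and C1, make up the ring of reacting atoms at the saddle point of this step. In the reactant `C[C:8](=[CH:6]/O)/[CH:9]=[CH:1]/C` they stand in an open chain. C6 carries the hydroxyl group and is drawn with a double bond to C8, C8 carries a methyl group and is drawn with a single bond to C9, and C9 is drawn with a double bond to C1, which carries the other methyl group. In the product `C[C:8]1=[CH:9][C@@H:1](C)[C@H:6]1O` the two ends of that chain are joined. The bond C6-C1 forms. C8-C6 drops to a single bond, C8-C9 rises to a double bond, and C9-C1 drops to a single bond. The whole change reads `C[C:8](=[CH:6]/O)/[CH:9]=[CH:1]/C>>C[C:8]1=[CH:9][C@@H:1](C)[C@H:6]1O`.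

The saddle point and the minima on both sides of it were optimised at B3LYP-D3(BJ)/def2-SVP, and every other level treated below is a single point on those geometries. Two things are open for this one case. How high is the climb from the open chain to the saddle point? How much does that figure move when the level is changed while the structures stay as they are?

A convention comes before any energy: energies are given in electronic energy at B3LYP-D3(BJ)/def2-SVP in the gas phase, unless something else is named, and a barrier is counted from the minimum at the reactant end of the path.

The shifts are taken in turn, beginning with the dispersion term alone. The calculation gives the following: at B3LYP-D3(BJ)/def2-SVP, in electronic energy, the D3(BJ) dispersion term moves the barrier, counted from the minimum at the reactant end of the path, by 0.7 kcal/mol, which counts as about the same. Next comes the change to another functional and basis set, where set against B3LYP-D3(BJ)/def2-SVP, M06-2X/def2-TZVP//B3LYP-D3(BJ)/def2-SVP raises the barrier, counted from the minimum at the reactant end of the path, by 1.8 kcal/mol, both in electronic energy in the gas phase. For the remaining level, set against B3LYP-D3(BJ)/def2-SVP, ωB97M-V/def2-TZVP//B3LYP-D3(BJ)/def2-SVP moves the barrier, counted from the minimum at the reactant end of the path, by 0.5 kcal/mol, which counts as about the same, both in electronic energy in the gas phase.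

With the shifts stated, the barriers themselves can be set side by side. According to the calculation, the barrier in electronic energy above the minimum at the reactant end of the path in the gas phase, always with the saddle point and the minima on both sides as optimised at B3LYP-D3(BJ)/def2-SVP, comes to 50.2 kcal/mol at B3LYP-D3(BJ)/def2-SVP, 50.9 kcal/mol at B3LYP/def2-SVP, 52.0 kcal/mol at M06-2X/def2-TZVP and 50.7 kcal/mol at ωB97M-V/def2-TZVP.

The reaction energies are a separate matter, taken in the same order of levels. At the geometry's own level the calculation gives a reaction energy in electronic energy between the minima at the two ends of the path at B3LYP-D3(BJ)/def2-SVP in the gas phase that comes to 12.4 kcal/mol. With the dispersion term left out, it gives a reaction energy in electronic energy between the minima at the two ends of the path at B3LYP/def2-SVP//B3LYP-D3(BJ)/def2-SVP in the gas phase that comes to 12.6 kcal/mol. The next single point yields a reaction energy in electronic energy between the minima at the two ends of the path at M06-2X/def2-TZVP//B3LYP-D3(BJ)/def2-SVP in the gas phase that comes to 10.2 kcal/mol. The series closes with a reaction energy in electronic energy between the minima at the two ends of the path at ωB97M-V/def2-TZVP//B3LYP-D3(BJ)/def2-SVP in the gas phase that comes to 8.4 kcal/mol.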